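In `CCOC(=O)[C@@H:8]([CH:7]=[CH2:2])[N+:1](C)(C)[O-:3]>>CCOC(=O)/[CH:8]=[CH:7]/[CH2:2][O:3][N:1](C)C`, C2-O3 has to form and C8-N1 has to break.

The step drawn here, read from left to right, is a [2,3]-Meisenheimer rearrangement of an allylic amine oxide.

What is the molecule on the left? It is an amine oxide built on N1, which bears two methyl groups, the oxide oxygen O3 and the carbon C8. N1 carries a formal positive charge and O3 a formal negative one.

What sits at C8 on that side? C8 bears one hydrogen, the ethyl ester group, N1 and a vinyl group, in which C7 is double-bonded to the methylene end C2. With these four different partners, C8 is a stereocentre as drawn.

What is the molecule on the right? It is neutral, with no formal charge on any atom. O3 stands between N1 and C2, and the two methyl groups are the other partners of N1.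

What happens to the carbon chain? C2-C7 drops to a single bond, and C2 now carries O3 and two hydrogens. C7-C8 rises to a double bond. C8 is no longer a stereocentre: it bears one hydrogen and the ester group, and the double bond is drawn E, with the ester group and C2 on opposite sides.

The two levels differ in how the energy is computed, not in the structures: the geometries are those of B3LYP-D3(BJ)/def2-SVP; the comparison is of electronic energies in the gas phase; reaction energies are differences between the reactant and the product, each at its lowest located minimum.

The reaction energy of this step is -20.6 kcal/mol at B3LYP-D3(BJ)/def2-SVP, -16.7 kcal/mol at ωB97M-V/def2-TZVP: a shift of +3.9 kcal/mol.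

For this class (91 counted steps), the median shift is +3.3 kcal/mol, with eight of ten between +1.3 kcal/mol and +4.1 kcal/mol; this step is among those counted and lies inside that span.

For a further step in this class, the class's rule gives that step's reaction energy at ωB97M-V/def2-TZVP as the one at B3LYP-D3(BJ)/def2-SVP plus 3.3 kcal/mol, usually to within 2.0 kcal/mol, that span's farthest reach from its median; what the margin covers is the shift's spread among the counted steps, not the error of either level; 2.0 kcal/mol of margin on a median of 3.3 kcal/mol is more than half: what carries to a further step is the direction of the shift more than its size.

For this step the rule yields -20.6 kcal/mol plus 3.3 kcal/mol, that is -17.3 kcal/mol; at ωB97M-V/def2-TZVP the calculation gives -16.7 kcal/mol, 0.6 kcal/mol away, inside the margin; taken over unchanged, the value at B3LYP-D3(BJ)/def2-SVP would lie 3.9 kcal/mol from the one at ωB97M-V/def2-TZVP.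

How often such an estimate holds was counted on some computed cases of the class; for further cases it may hold less often.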